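In `N#C[C:8]([C:3]1=[C:9]([CH3:1])CCC1)=[O:2]>>N#C/[C:8](=[C:3]1\CCC[C:9]1=[CH2:1])[OH:2]`, the reactant `[CH3:1][C:9]1=[C:3]([C:8](=[O:2])C#N)CCC1` is a cyclopentene whose two alkene carbons carry the reacting groups: C9 bears a methyl group, whose carbon is C1, and C3 bears the carbonyl carbon C8. C8 holds the carbonyl oxygen O2 and a cyano group. As drawn, from left to right, this step is a [1,5] sigmatropic shift of hydrogen from a methyl group, cis to the carbonyl group, to the oxygen of an enone or enal, giving a dienol. On the methyl group, H1 is the hydrogen that changes partner. A chain through C9, C3 and C8 links its carbon, C1, to O2, the oxygen that receives it. The H1-C1 bond breaks and the H1-O2 bond forms. C1-C9 rises to a double bond, and C3-C8 rises to a double bond. C9-C3 drops to a single bond, and C8-O2 drops to a single bond. The product `[CH2:1]=[C:9]1CCC/[C:3]1=[C:8](/[OH:2])C#N` bears a methylene end at C9 and, at C8, a hydroxyl group beside the cyano group. Barriers from the reactant at its lowest located minimum, in electronic energy, in the gas phase, on geometries optimised at B3LYP-D3(BJ)/def2-SVP. The barrier of this step: 28.6 kcal/mol at B3LYP/def2-SVP; 28.1 kcal/mol at B3LYP-D3(BJ)/def2-SVP; the move, -0.5 kcal/mol. The median move among 225 steps of its class computed alike is -0.3 kcal/mol; between -0.6 kcal/mol and +0.2 kcal/mol fall eight of ten moves: this step lies inside that span. The class's median move, -0.3 kcal/mol, is slight, and the allowance is what counts; the B3LYP-D3(BJ)/def2-SVP barrier of a next step computed alike is estimated from its B3LYP/def2-SVP barrier by adding the class's median, and 0.5 kcal/mol is the allowance: among the steps counted the allowance covered eight of ten or more. Left as they are, this step's two barriers are 0.5 kcal/mol apart; the sum with the median is 28.3 kcal/mol, 0.2 kcal/mol the distance left: within the allowance. This step is one of the 225 steps counted.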